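Problem as set: for the step `[H]/N=[CH:1]\[C:2](=C)/[C:7](C)=[CH:5]\C>>[H]/N=[CH:1]\[CH:5](C)[C:7](C)=[C:2]=C`, how high is the barrier above the reactant, and which of the two bonds C2-C1 and C1-C5 is further along at the transition state? The answer is wanted in the following convention. The saddle point and the energies are the RGD1 data set's: electronic energies at B3LYP-D3/TZVP in the gas phase, each side as the set optimised it. The set assigned the saddle point to this reaction with a trained classifier and reports no path followed from it at a DFT level. Bond orders (Wiberg, IAO basis) and IAO charges are ours, at B3LYP-D3(BJ)/def2-SVP on the set's geometries.

Solution, from the drawings. In the reactant C1 is the imine carbon and hangs on C2, which also carries a methylene double bond. C2 is singly bonded to C7, and C7 is doubly bonded to C5. In the product C1 is bonded to C5, and C2 is the middle carbon of an allene. So C2-C1 breaks and C1-C5 forms. C2-C7 rises to a double bond, and C7-C5 drops to a single bond. The reacting atoms C1, C2, C7 and C5 form a ring of four atoms at the transition state.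

What to expect without numbers? The forecaster reasoned that a shift of this kind would have poor orbital overlap. It reasoned that the saddle point would be strongly stretched, with the two fragments only weakly bound. The barrier should then approach the cost of splitting a carbon-carbon bond, and the forecaster thought that delocalisation in both fragments would offset part of it. The forecaster judged the product to be the less favourable side, so it expected both changing bonds to be long, the forming one slightly longer.

Now the energies. The climb comes out as an 89.9 kcal/mol barrier above the reactant. On that height, the blind forecast of 49.0 kcal/mol for the barrier was 40.9 kcal/mol too low. Between the two sides the calculation finds a 13.6 kcal/mol reaction energy. The way back has a reverse barrier above the product that comes to 76.3 kcal/mol.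

Next the geometry of the four-atom ring. The optimised saddle point has 2.03 Å for C1-C5 and 1.99 Å for C2-C1 at the transition state. For the forming bond, the forecast of 2.22 Å for C1-C5 was 0.19 Å too long. The forecast of 2.12 Å for C2-C1 was 0.13 Å too long, which counts as a hit.

How far has each bond changed there? In shares of bond order, C1-C5 stands at 43% of its change in bond order, and C2-C1 stands at 60% of its change in bond order.

In short: a barrier of 89.9 kcal/mol above the reactant at B3LYP-D3/TZVP; C2-C1 further along than C1-C5 at the transition state.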